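`O=C[C:1]1=[CH:3][CH:5]=[CH:9][CH2:4][S:6]1`

Let us start with what sits on and beside the atoms at issue. C1 carries an aldehyde group and is bonded to S6, and on the far side of S6 stands C4, a methylene carbon. The ring as drawn counts six atoms: C1, C3, C5, C9, C4 and S6, with double bonds between C1 and C3 and between C5 and C9. We write the whole step on the board: `O=C[C:1]1=[CH:3][CH:5]=[CH:9][CH2:4][S:6]1>>O=C[C:1](/[CH:3]=[CH:5]\[CH:9]=[CH2:4])=[S:6]`.

As drawn, from left to right, this step is a six-electron ring opening of a 2H-thiopyran, in which the bond from sulfur to the saturated ring carbon breaks, to an open-chain thiocarbonyl compound with a cis middle double bond.

Reading from left to right, S6-C4 breaks. S6-C1 rises to a double bond, C4-C9 rises to a double bond and C5-C3 rises to a double bond, while C9-C5 drops to a single bond and C3-C1 drops to a single bond. With the structures in front of us, we have two questions to put. How high is the barrier to this change, and what does each level of theory make of it? And what lies between the ring and the open chain?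

We have a single set of structures to work with. The saddle point and the minima on both sides are optimised at B3LYP-D3(BJ)/def2-SVP in the gas phase, and each other level is a single point on those structures. Ahead of any energy, we fix the setting, unless another is named: electronic energy, B3LYP-D3(BJ)/def2-SVP, the gas phase, with a barrier measured from the reactant at its lowest located minimum.

We begin with the optimised structures themselves, where the ring opening has a barrier that comes to 25.9 kcal/mol in electronic energy above the reactant at its lowest located minimum at B3LYP-D3(BJ)/def2-SVP in the gas phase. Now we write down the single points, one under the other. The ring opening has a barrier that comes to 26.1 kcal/mol in electronic energy above the reactant at its lowest located minimum at B3LYP/6-31G(d)//B3LYP-D3(BJ)/def2-SVP in the gas phase. On the next line of the board goes a barrier that comes to 26.1 kcal/mol in electronic energy above the reactant at its lowest located minimum at B3LYP-D3(BJ)/6-31G(d)//B3LYP-D3(BJ)/def2-SVP in the gas phase. What do the two remaining levels give? The calculation assigns the step a barrier that comes to 31.8 kcal/mol in electronic energy above the reactant at its lowest located minimum at PBE0-D3(BJ)/def2-TZVP//B3LYP-D3(BJ)/def2-SVP in the gas phase. The last line carries a barrier that comes to 33.3 kcal/mol in electronic energy above the reactant at its lowest located minimum at ωB97M-V/def2-TZVP//B3LYP-D3(BJ)/def2-SVP in the gas phase.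

Now the second question, on the two ends of the step. Starting again from the optimised structures, ring and open chain are separated by a 16.3 kcal/mol reaction energy in electronic energy between the reactant and the product, each at its lowest located minimum at B3LYP-D3(BJ)/def2-SVP in the gas phase. The single points follow in the same order, and the next line has a 15.0 kcal/mol reaction energy in electronic energy between the reactant and the product, each at its lowest located minimum at B3LYP/6-31G(d)//B3LYP-D3(BJ)/def2-SVP in the gas phase. Under it we write a 16.7 kcal/mol reaction energy in electronic energy between the reactant and the product, each at its lowest located minimum at B3LYP-D3(BJ)/6-31G(d)//B3LYP-D3(BJ)/def2-SVP in the gas phase. Then comes a 23.5 kcal/mol reaction energy in electronic energy between the reactant and the product, each at its lowest located minimum at PBE0-D3(BJ)/def2-TZVP//B3LYP-D3(BJ)/def2-SVP in the gas phase. The column closes with a 22.4 kcal/mol reaction energy in electronic energy between the reactant and the product, each at its lowest located minimum at ωB97M-V/def2-TZVP//B3LYP-D3(BJ)/def2-SVP in the gas phase.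

Back to the barrier, with one question left on the board: how far does each single point stand from the level of the optimisation? Taking the levels in the order we used, from B3LYP-D3(BJ)/def2-SVP to B3LYP/6-31G(d)//B3LYP-D3(BJ)/def2-SVP the barrier, counted from the reactant at its lowest located minimum, moves by 0.2 kcal/mol: the two values count as about the same; both barriers are in electronic energy in the gas phase. On the next line, from B3LYP-D3(BJ)/def2-SVP to B3LYP-D3(BJ)/6-31G(d)//B3LYP-D3(BJ)/def2-SVP the barrier, counted from the reactant at its lowest located minimum, moves by 0.2 kcal/mol: the two values count as about the same; both barriers are in electronic energy in the gas phase. Then, from B3LYP-D3(BJ)/def2-SVP to PBE0-D3(BJ)/def2-TZVP//B3LYP-D3(BJ)/def2-SVP the barrier, counted from the reactant at its lowest located minimum, rises by 5.9 kcal/mol; both barriers are in electronic energy in the gas phase. And for the last of them, from B3LYP-D3(BJ)/def2-SVP to ωB97M-V/def2-TZVP//B3LYP-D3(BJ)/def2-SVP the barrier, counted from the reactant at its lowest located minimum, rises by 7.4 kcal/mol; both barriers are in electronic energy in the gas phase.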